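`CS[c:1]1o[cH:9][cH:5][cH:6]1.Clc1ccccc1[CH:2]=[O:8]`

Notes to self on this step. C1 sits in the furan ring next to the ring oxygen and carries the methylthio group. C9 is the other ring carbon next to that oxygen, and it carries only hydrogen. C2 is the aldehyde carbon: it is double-bonded to O8 and carries a phenyl ring with a chlorine at the ortho position. The whole thing as drawn: `CS[c:1]1o[cH:9][cH:5][cH:6]1.Clc1ccccc1[CH:2]=[O:8]>>CS[C@@:1]12O[C@@H:9]([CH:5]=[CH:6]1)[C@@H:2](c1ccccc1Cl)[O:8]2`.

As drawn, from left to right, this step is a hetero-Diels-Alder reaction of a diene with a heterodienophile.

Reading across, two bonds form, C9-C2 and C1-O8. C5-C6 rises to a double bond, and C9-C5, C6-C1 and C2-O8 each drop to a single bond. C1 ends up bonded to sulfur, to two oxygens and to C6. The saddle point is endo, and its reacting atoms form a ring of six atoms.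

How high should this be from the structures alone? The forecaster reasoned that the furan ring had to surrender its ring stabilization. It reasoned that the strong carbon-oxygen pi bond had to break as well. It judged such an uncatalysed addition to be demanding, and it expected the sulfur donor to trim the barrier slightly. On the reaction energy the forecaster argued that two sigma bonds would replace the carbon-oxygen pi bond and the pi system of the furan. It expected the bicyclic framework to cost some of that back, and it expected a mildly downhill step in electronic energy.

For all that follows, energies are given in electronic energy at ωB97M-V/def2-TZVP//B3LYP-D3(BJ)/def2-SVP in the gas phase and a barrier is counted from the separated molecules, unless something else is named. The step faces a barrier of 18.1 kcal/mol above the separated molecules, in electronic energy at ωB97M-V/def2-TZVP//B3LYP-D3(BJ)/def2-SVP in the gas phase. The blind forecast of 28.0 kcal/mol for the barrier in electronic energy above the separated molecules at ωB97M-V/def2-TZVP//B3LYP-D3(BJ)/def2-SVP in the gas phase lies 9.9 kcal/mol over the calculated value.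

Now the kind of energy, starting from that bare electronic value. The next kind gives a barrier of 19.6 kcal/mol above the separated molecules, in electronic energy with zero-point energy at ωB97M-V/def2-TZVP//B3LYP-D3(BJ)/def2-SVP in the gas phase. Then comes a barrier of 18.8 kcal/mol above the separated molecules, in enthalpy at ωB97M-V/def2-TZVP//B3LYP-D3(BJ)/def2-SVP in the gas phase. Free energy arrives with a barrier of 34.0 kcal/mol above the separated molecules, in free energy (harmonic, 1 atm) at ωB97M-V/def2-TZVP//B3LYP-D3(BJ)/def2-SVP in the gas phase. The standard state of a free energy for dissolved molecules is a chosen reference concentration, unit molarity, to which every dissolved species is referred. The harmonic treatment on that footing shows a barrier of 32.1 kcal/mol above the separated molecules, in free energy (harmonic, 1 M) at ωB97M-V/def2-TZVP//B3LYP-D3(BJ)/def2-SVP in the gas phase. The low-mode treatment shows a barrier of 34.6 kcal/mol above the separated molecules, in free energy (low modes after Grimme, 1 atm) at ωB97M-V/def2-TZVP//B3LYP-D3(BJ)/def2-SVP in the gas phase. Its molar counterpart is a barrier of 32.7 kcal/mol above the separated molecules, in free energy (low modes after Grimme, 1 M) at ωB97M-V/def2-TZVP//B3LYP-D3(BJ)/def2-SVP in the gas phase.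

Now the level of theory. Keeping the structures of the saddle point and of the minima on both sides as B3LYP-D3(BJ)/def2-SVP gave them, the barrier in electronic energy above the separated molecules in the gas phase is 16.7 kcal/mol at B3LYP-D3(BJ)/def2-SVP, 16.8 kcal/mol at M06-2X/6-31G(d), 18.0 kcal/mol at ωB97X-D/def2-SVP and 18.1 kcal/mol at ωB97M-V/def2-TZVP. Taking the levels one at a time, with B3LYP-D3(BJ)/def2-SVP as the reference, M06-2X/6-31G(d)//B3LYP-D3(BJ)/def2-SVP moves the barrier, counted from the separated molecules, by no more than 0.1 kcal/mol, in electronic energy in the gas phase: the two values count as about the same. Next, with B3LYP-D3(BJ)/def2-SVP as the reference, ωB97X-D/def2-SVP//B3LYP-D3(BJ)/def2-SVP gives a barrier, counted from the separated molecules, that is 1.3 kcal/mol higher, in electronic energy in the gas phase.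

Continuum solvent comes last. The barrier, counted from the separated molecules, rises by 1.1 kcal/mol on the way from the gas phase into a conductor-like polarizable continuum model of acetonitrile, at B3LYP-D3(BJ)/def2-SVP, in electronic energy, and the barrier, counted from the separated molecules, moves by 0.8 kcal/mol on the way from the gas phase into the SMD (solvation model based on density) continuum model of acetonitrile, at B3LYP-D3(BJ)/def2-SVP, in electronic energy: the two values count as about the same. Likewise, the barrier, counted from the separated molecules, moves by 0.6 kcal/mol on the way from the gas phase into a conductor-like polarizable continuum model of toluene, at B3LYP-D3(BJ)/def2-SVP, in electronic energy: the two values count as about the same, and the barrier, counted from the separated molecules, moves by 0.9 kcal/mol on the way from the gas phase into the SMD (solvation model based on density) continuum model of toluene, at B3LYP-D3(BJ)/def2-SVP, in electronic energy: the two values count as about the same.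

Where does the step lead? The path ends at a reaction energy of 6.2 kcal/mol between the minima at the two ends of the path, in electronic energy at ωB97M-V/def2-TZVP//B3LYP-D3(BJ)/def2-SVP in the gas phase. The geometry's own method gives a reaction energy of 14.5 kcal/mol between the minima at the two ends of the path, in electronic energy at B3LYP-D3(BJ)/def2-SVP in the gas phase. The relaxed partners show a reaction energy of 0.2 kcal/mol between the separate, relaxed molecules of the two sides, in electronic energy at ωB97M-V/def2-TZVP//B3LYP-D3(BJ)/def2-SVP in the gas phase. As for the end point of the step, the blind forecast of -4.0 kcal/mol for the reaction energy in electronic energy between the separate, relaxed molecules of the two sides at ωB97M-V/def2-TZVP//B3LYP-D3(BJ)/def2-SVP in the gas phase lies 4.2 kcal/mol under the calculated value.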